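One bond has to be made in `C/[C:4](=[N:3]\C1CC1)[N-:6][N+:7]#[C:1]c1ccncc1>>C[c:4]1[n:3](C2CC2)[c:1](-c2ccncc2)[n:7][n:6]1`: C1-N3, and none has to be broken. The left-hand structure carries a formal negative charge on N6 and a formal positive charge on N7. C4 bears a methyl group, N3 a cyclopropyl group and C1 a pyridine ring, and each group stays on its atom in the product. C4-N3 drops to a single bond and N6-C4 rises to a double bond, while C1-N7, drawn triple on the left, ends up inside the new ring. That ring is five-membered and holds three nitrogen atoms.

As drawn, from left to right, this step is a ring closure of an N-imidoyl nitrile imine to a 4H-1,2,4-triazole.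

How high is the saddle point on the way to this ring? And what becomes of that height when the kind of energy or the method of calculation changes?

The setting, unless another is named: electronic energy, ωB97M-V/def2-TZVP//B3LYP-D3(BJ)/def2-SVP, the gas phase, with a barrier measured from the reactant at its lowest located minimum. The ring closure meets a 4.0 kcal/mol barrier in electronic energy above the reactant at its lowest located minimum at ωB97M-V/def2-TZVP//B3LYP-D3(BJ)/def2-SVP in the gas phase.

The kinds of energy can now be taken in turn, starting from this bare electronic energy. With zero-point energy included, the step shows a 3.7 kcal/mol barrier in electronic energy with zero-point energy above the reactant at its lowest located minimum at ωB97M-V/def2-TZVP//B3LYP-D3(BJ)/def2-SVP in the gas phase. Going from electronic energy to electronic energy with zero-point energy at B3LYP-D3(BJ)/def2-SVP in the gas phase moves the barrier, counted from the reactant at its lowest located minimum, by 0.3 kcal/mol: the two values count as about the same. The next kind is enthalpy, where the step has a 3.1 kcal/mol barrier in enthalpy above the reactant at its lowest located minimum at ωB97M-V/def2-TZVP//B3LYP-D3(BJ)/def2-SVP in the gas phase. Going from electronic energy to enthalpy at B3LYP-D3(BJ)/def2-SVP in the gas phase moves the barrier, counted from the reactant at its lowest located minimum, by 0.9 kcal/mol: the two values count as about the same. Free energy comes next, and here the calculation arrives at a 5.1 kcal/mol barrier in free energy (harmonic, 1 atm) above the reactant at its lowest located minimum at ωB97M-V/def2-TZVP//B3LYP-D3(BJ)/def2-SVP in the gas phase. Going from electronic energy to free energy (harmonic, 1 atm) at B3LYP-D3(BJ)/def2-SVP in the gas phase raises the barrier, counted from the reactant at its lowest located minimum, by 1.1 kcal/mol.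

The treatment of low modes after Grimme gives each vibration an entropy between that of a harmonic oscillator and that of a free rotor, nearer the rotor the softer the vibration, while zero-point energy and enthalpy stay harmonic. With this treatment the step shows a 4.5 kcal/mol barrier in free energy (low modes after Grimme, 1 atm) above the reactant at its lowest located minimum at ωB97M-V/def2-TZVP//B3LYP-D3(BJ)/def2-SVP in the gas phase. Going from electronic energy to free energy (low modes after Grimme, 1 atm) at B3LYP-D3(BJ)/def2-SVP in the gas phase moves the barrier, counted from the reactant at its lowest located minimum, by 0.5 kcal/mol: the two values count as about the same.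

The standard state is the last change of kind. At the other standard state, the harmonic count stands at a 5.1 kcal/mol barrier in free energy (harmonic, 1 M) above the reactant at its lowest located minimum at ωB97M-V/def2-TZVP//B3LYP-D3(BJ)/def2-SVP in the gas phase. The count with low modes after Grimme stands at a 4.5 kcal/mol barrier in free energy (low modes after Grimme, 1 M) above the reactant at its lowest located minimum at ωB97M-V/def2-TZVP//B3LYP-D3(BJ)/def2-SVP in the gas phase.

The level of theory is a separate matter, and the geometries stay as they are while it changes. One set of structures, the saddle point and the minima on both sides as optimised at B3LYP-D3(BJ)/def2-SVP, gives a barrier in electronic energy above the reactant at its lowest located minimum in the gas phase of 4.8 kcal/mol at B3LYP-D3(BJ)/def2-SVP, 3.4 kcal/mol at B3LYP-D3(BJ)/6-31G(d), 4.8 kcal/mol at B3LYP-D3(BJ)/def2-TZVP, 6.7 kcal/mol at M06-2X/def2-TZVP and 4.0 kcal/mol at ωB97M-V/def2-TZVP. Each change can also be set against the level of the optimisation. On that comparison, going from B3LYP-D3(BJ)/def2-SVP to B3LYP-D3(BJ)/6-31G(d)//B3LYP-D3(BJ)/def2-SVP, in electronic energy in the gas phase, lowers the barrier, counted from the reactant at its lowest located minimum, by 1.4 kcal/mol. Likewise, going from B3LYP-D3(BJ)/def2-SVP to B3LYP-D3(BJ)/def2-TZVP//B3LYP-D3(BJ)/def2-SVP, in electronic energy in the gas phase, moves the barrier, counted from the reactant at its lowest located minimum, by 0.0 kcal/mol: the two values count as about the same. Lastly, going from B3LYP-D3(BJ)/def2-SVP to M06-2X/def2-TZVP//B3LYP-D3(BJ)/def2-SVP, in electronic energy in the gas phase, raises the barrier, counted from the reactant at its lowest located minimum, by 1.9 kcal/mol.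

Past the saddle point lies the triazole. The step shows a -47.1 kcal/mol reaction energy in electronic energy between the minima at the two ends of the path at B3LYP-D3(BJ)/def2-SVP in the gas phase. The step has a -57.1 kcal/mol reaction energy in electronic energy between the minima at the two ends of the path at ωB97M-V/def2-TZVP//B3LYP-D3(BJ)/def2-SVP in the gas phase.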